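Groups at the reacting atoms, straight from the drawing: `CC(=O)[N-:5][N+:8](C)=[CH2:1].N#CC[CH:4]=[CH2:2]>>CC(=O)[N:5]1[N:8](C)[CH2:1][C@@H:4](CC#N)[CH2:2]1`. As drawn, from left to right, this step is a 1,3-dipolar cycloaddition of an azomethine imine to an alkene.

The azomethine imine: its three-atom chain runs from N5 through N8 to C1. N5 carries the formal negative charge and an acetyl group, with the carbonyl carbon attached directly to it. N8 carries the formal positive charge and a methyl group, and a double bond joins it to C1. C1 is a bare methylene end with two hydrogens. So the acetyl group sits on one end of the chain, the methyl group on its middle atom, and the other end has hydrogens alone.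

The alkene: C4 and C2 share the double bond. C2 is a terminal methylene with two hydrogens. C4 has one hydrogen and a cyanomethyl group, a methylene carrying the cyano group, so the cyano carbon stands two bonds from C4. The cyano group and the acetyl carbonyl stay untouched in this step.

Two bonds form: C1-C4 joins the methylene end of the chain to the substituted alkene carbon, and N5-C2 joins the acetylated nitrogen to the terminal alkene carbon. C1-N8 drops to a single bond, and C4-C2 drops to a single bond.

New in the product is a five-membered ring of N5, N8, C1, C4 and C2, with both formal charges gone. C4 now bears the cyanomethyl group as a stereocentre, and the drawing gives it one configuration.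

Both barriers are electronic energies in the gas phase, counted from the separated molecules, on geometries from B3LYP-D3(BJ)/def2-SVP. At B3LYP-D3(BJ)/def2-SVP this step's barrier is 5.5 kcal/mol, at B3LYP-D3(BJ)/def2-TZVP 9.7 kcal/mol: a move by +4.2 kcal/mol. Over 95 steps of the class, computed alike, that change has a median of +4.2 kcal/mol; its middle eight tenths run from +3.5 kcal/mol to +5.0 kcal/mol: this step lies inside that span. What to allow for on a next step of this class computed alike: 0.8 kcal/mol around the barrier at B3LYP-D3(BJ)/def2-SVP with the class's median added, as in eight of ten or more of these steps. For this step too the sum came within the allowance: 9.7 kcal/mol, 0.0 kcal/mol from its barrier at B3LYP-D3(BJ)/def2-TZVP.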